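Question: for the addition of `CCC=[N+]=[N-]` to `CC1=CC1`, what does the barrier come to at each of four levels of theory, all taken on one set of optimised geometries?

Answer. Begin with the groups around the reacting atoms, read from the labelled reaction `CC[CH:8]=[N+:7]=[N-:1].C[C:5]1=[CH:4]C1>>CC[C@@H:8]1[N:7]=[N:1][C@@:5]2(C)C[C@@H:4]12`. In the diazo compound, C8 carries an ethyl group and one hydrogen and is drawn with a double bond to N7. N7 bears the formal positive charge, and the terminal N1 bears the formal negative charge. In the ring partner, C5 and C4 share the double bond of a three-membered carbon ring. C5 carries a methyl group, C4 carries a hydrogen, and both are tied to the same ring methylene.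

Two bonds form: C8-C4 is a new bond, and N1-C5 is a new bond. C8-N7 drops to a single bond, and C4-C5 drops to a single bond. In the product `CC[C@@H:8]1[N:7]=[N:1][C@@:5]2(C)C[C@@H:4]12` the nitrogen atoms are drawn with a double bond between them, and the new ring of five atoms shares its C4-C5 edge with the three-membered ring that is kept. At the saddle point the reacting atoms form a ring of five atoms: C8, N7, N1, C5 and C4.

The saddle point and the minima on both sides were optimised at B3LYP-D3(BJ)/def2-SVP; every other level enters as a single point on those geometries. As for the convention of the energies, what follows is electronic energy at B3LYP-D3(BJ)/def2-SVP in the gas phase wherever nothing else is named, with each barrier counted from the separated molecules.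

What is open? By how much does the barrier differ when the energy is evaluated at one of the other levels, and in which direction? The levels are taken by name, the two with the same functional side by side and then the remaining one.

For the small basis set, in electronic energy in the gas phase, the change from B3LYP-D3(BJ)/def2-SVP to M06-2X/6-31G(d)//B3LYP-D3(BJ)/def2-SVP raises the barrier, counted from the separated molecules, by 1.6 kcal/mol. With the triple-zeta basis set, in electronic energy in the gas phase, the change from B3LYP-D3(BJ)/def2-SVP to M06-2X/def2-TZVP//B3LYP-D3(BJ)/def2-SVP raises the barrier, counted from the separated molecules, by 4.5 kcal/mol. For the remaining level, in electronic energy in the gas phase, the change from B3LYP-D3(BJ)/def2-SVP to ωB97X-D/6-311+G(d,p)//B3LYP-D3(BJ)/def2-SVP raises the barrier, counted from the separated molecules, by 3.6 kcal/mol.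

How high, then, is the barrier itself in each case? The optimisation level yields a 6.0 kcal/mol barrier in electronic energy above the separated molecules at B3LYP-D3(BJ)/def2-SVP in the gas phase. Next in the order stands a 7.7 kcal/mol barrier in electronic energy above the separated molecules at M06-2X/6-31G(d)//B3LYP-D3(BJ)/def2-SVP in the gas phase. Then comes a 10.6 kcal/mol barrier in electronic energy above the separated molecules at M06-2X/def2-TZVP//B3LYP-D3(BJ)/def2-SVP in the gas phase. The series closes with a 9.7 kcal/mol barrier in electronic energy above the separated molecules at ωB97X-D/6-311+G(d,p)//B3LYP-D3(BJ)/def2-SVP in the gas phase.

What does the addition release or cost between the two sides? On the optimisation level the computed value is a -60.7 kcal/mol reaction energy in electronic energy between the separate, relaxed molecules of the two sides at B3LYP-D3(BJ)/def2-SVP in the gas phase. The single point that comes next has a -69.0 kcal/mol reaction energy in electronic energy between the separate, relaxed molecules of the two sides at M06-2X/6-31G(d)//B3LYP-D3(BJ)/def2-SVP in the gas phase. With the triple-zeta basis set one finds a -62.1 kcal/mol reaction energy in electronic energy between the separate, relaxed molecules of the two sides at M06-2X/def2-TZVP//B3LYP-D3(BJ)/def2-SVP in the gas phase. The remaining single point has a -66.8 kcal/mol reaction energy in electronic energy between the separate, relaxed molecules of the two sides at ωB97X-D/6-311+G(d,p)//B3LYP-D3(BJ)/def2-SVP in the gas phase.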